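For the step `CO[C:4]1=[C:2](c2ncco2)[CH2:7][N:3]=[N:6][CH2:8]1>>CO[C:4]([C:2](c1ncco1)=[CH2:7])=[CH2:8].[N:3]#[N:6]`, how high is the barrier, and how far does that number differ from one level of theory to another?

The bonds to break are C7-N3 and C8-N6. C7-C2 rises to a double bond, C4-C8 rises to a double bond, C2-C4 drops to a single bond, and N6-N3 rises to a triple bond. The six-membered ring of the reactant opens, while the methoxy group stays on C4 and the oxazole ring stays on C2.

The step drawn here, read from left to right, is a retro-Diels-Alder loss of dinitrogen from a 3,6-dihydropyridazine to a diene.

The saddle point and the minima on both sides were optimised at B3LYP-D3(BJ)/def2-SVP, and every other level is a single point on those geometries. What barrier and what reaction energy does each level give, and what is the shift against the geometry's own level? Barriers are counted from the reactant at its lowest located minimum; unless something else is named they are given in electronic energy, in the gas phase, at B3LYP-D3(BJ)/def2-SVP.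

For the loss of dinitrogen from this ring, the calculation finds a barrier in electronic energy above the reactant at its lowest located minimum at B3LYP-D3(BJ)/def2-SVP in the gas phase that comes to 11.4 kcal/mol. The step also carries a reaction energy in electronic energy between the separate, relaxed molecules of the two sides at B3LYP-D3(BJ)/def2-SVP in the gas phase that comes to -32.0 kcal/mol.

The single points run one functional after another, and within a functional one basis set after the other. The opening single point has a barrier in electronic energy above the reactant at its lowest located minimum at B3LYP/6-31G(d)//B3LYP-D3(BJ)/def2-SVP in the gas phase that comes to 10.0 kcal/mol, beside a reaction energy in electronic energy between the separate, relaxed molecules of the two sides at B3LYP/6-31G(d)//B3LYP-D3(BJ)/def2-SVP in the gas phase that comes to -34.6 kcal/mol. What is the shift in the barrier here? Going from B3LYP-D3(BJ)/def2-SVP to B3LYP/6-31G(d)//B3LYP-D3(BJ)/def2-SVP, in electronic energy in the gas phase, lowers the barrier, counted from the reactant at its lowest located minimum, by 1.3 kcal/mol.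

Two single points share the second functional. One of them has a barrier in electronic energy above the reactant at its lowest located minimum at M06-2X/6-31G(d)//B3LYP-D3(BJ)/def2-SVP in the gas phase that comes to 13.8 kcal/mol, beside a reaction energy in electronic energy between the separate, relaxed molecules of the two sides at M06-2X/6-31G(d)//B3LYP-D3(BJ)/def2-SVP in the gas phase that comes to -33.1 kcal/mol. And its shift? Going from B3LYP-D3(BJ)/def2-SVP to M06-2X/6-31G(d)//B3LYP-D3(BJ)/def2-SVP, in electronic energy in the gas phase, raises the barrier, counted from the reactant at its lowest located minimum, by 2.4 kcal/mol. The other has a barrier in electronic energy above the reactant at its lowest located minimum at M06-2X/6-311+G(d,p)//B3LYP-D3(BJ)/def2-SVP in the gas phase that comes to 13.1 kcal/mol, beside a reaction energy in electronic energy between the separate, relaxed molecules of the two sides at M06-2X/6-311+G(d,p)//B3LYP-D3(BJ)/def2-SVP in the gas phase that comes to -37.9 kcal/mol. How far is that from the geometry's own level? Going from B3LYP-D3(BJ)/def2-SVP to M06-2X/6-311+G(d,p)//B3LYP-D3(BJ)/def2-SVP, in electronic energy in the gas phase, raises the barrier, counted from the reactant at its lowest located minimum, by 1.7 kcal/mol.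

The third functional also comes with two basis sets. The calculation has a barrier in electronic energy above the reactant at its lowest located minimum at ωB97X-D/def2-SVP//B3LYP-D3(BJ)/def2-SVP in the gas phase that comes to 17.4 kcal/mol, beside a reaction energy in electronic energy between the separate, relaxed molecules of the two sides at ωB97X-D/def2-SVP//B3LYP-D3(BJ)/def2-SVP in the gas phase that comes to -29.8 kcal/mol. What is the shift for this pair of numbers' barrier? Going from B3LYP-D3(BJ)/def2-SVP to ωB97X-D/def2-SVP//B3LYP-D3(BJ)/def2-SVP, in electronic energy in the gas phase, raises the barrier, counted from the reactant at its lowest located minimum, by 6.0 kcal/mol. The remaining single point has a barrier in electronic energy above the reactant at its lowest located minimum at ωB97X-D/def2-TZVP//B3LYP-D3(BJ)/def2-SVP in the gas phase that comes to 14.9 kcal/mol, beside a reaction energy in electronic energy between the separate, relaxed molecules of the two sides at ωB97X-D/def2-TZVP//B3LYP-D3(BJ)/def2-SVP in the gas phase that comes to -35.7 kcal/mol. And the shift for this last one? Going from B3LYP-D3(BJ)/def2-SVP to ωB97X-D/def2-TZVP//B3LYP-D3(BJ)/def2-SVP, in electronic energy in the gas phase, raises the barrier, counted from the reactant at its lowest located minimum, by 3.5 kcal/mol.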